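`C/[C:3](CN)=[CH:2]\[C:1](=O)[CH3:7]`

Four carbon atoms make up the ring in which the bonds change: C1, C2, C3 and C7. In the reactant of the aminomethyl member, `C/[C:3](CN)=[CH:2]\[C:1](=O)[CH3:7]`, the methyl carbon C7 is bonded to the carbonyl carbon C1, C1 is bonded to C2, and C2 is doubly bonded to C3. In the product, `C[C:3](CN)([CH:2]=[C:1]=O)[CH3:7]`, C7 stands on C3. Between the two pictures C7-C3 forms and C7-C1 breaks, C1-C2 rises to a double bond and C3-C2 drops to a single bond, which leaves a ketene unit at C1.

The one change in the pair is the group on C3. In one member it is an aminomethyl group, in the other a 1-aminovinyl group, as in `C=C(N)/[C:3](C)=[CH:2]/[C:1](=O)[CH3:7]`. The varied group is therefore attached directly to the atom that receives the methyl group, at one terminus of the forming bond. What does this exchange do to the barrier? How does the charge on C3 at the saddle point respond, and where does each step come out in energy?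

For what comes next, energies are given in electronic energy at B3LYP-D3/TZVP in the gas phase, unless something else is named, and a barrier is counted from the reactant as the data set optimised it on its own. The energies are the RGD1 data set's own, at B3LYP-D3/TZVP; the set assigned each saddle point to its reaction with a trained classifier and reports no path followed from any of them at a DFT level; bond orders and charges are ours, at B3LYP-D3(BJ)/def2-SVP on the data set's geometries. For the two barriers the calculation gives that from the 1-aminovinyl member to the aminomethyl member the barrier in electronic energy at B3LYP-D3/TZVP in the gas phase (above the reactant as the data set optimised it on its own) goes up by 2.3 kcal/mol, from 81.7 kcal/mol to 84.0 kcal/mol.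

The transition states are then set side by side; the charges are IAO charges and the bond orders are of Wiberg's kind, in the IAO basis, at B3LYP-D3(BJ)/def2-SVP on the data set's geometries. The varied group stands on C3, and the bond to ask about at once is C7-C3, then its counterpart C7-C1. According to the calculation, the two members are about the same in the share of its change in bond order that C7-C3 has made, the share of its change in bond order that C7-C1 has made, the charge on C7 and the charge on C1, all at the transition state. For the substituted atom itself the calculation gives 0.20 e on C3 at the transition state of the aminomethyl member and 0.18 e on C3 at the transition state of the 1-aminovinyl member. On the position of the saddle point between the two sides, the calculation finds that the transition state is central in both members. There remains the energy of the product side, for which the calculation gives that the reaction energy in electronic energy at B3LYP-D3/TZVP in the gas phase (between the molecules of the two sides, each as the data set optimised it on its own) for the aminomethyl member, 6.6 kcal/mol, is lower than that for the 1-aminovinyl member, 10.1 kcal/mol.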